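How high is the barrier of the step below, and how does that number depend on the kind of energy and on where the count starts?

The step is `COCC[S:7]C.C=C[CH2:1][Cl:3]>>C=C[CH2:1][S@@+:7](C)CCOC.[Cl-:3]`. S7 is a sulfur that carries a methyl group and a two-carbon chain ending in a methoxy group. C1 is a methylene carbon that carries Cl3 and stands next to a carbon-carbon double bond. S7-C1 forms and C1-Cl3 breaks in the same step. Both partners are neutral as drawn, and the products are a cation with its positive charge on S7 and a free chloride anion.

The step drawn here, read from left to right, is a bimolecular alkylation of a sulfide by an alkyl halide to a sulfonium salt.

From the structures, the forecaster reasoned that the double bond next to C1 would lower the barrier. It reasoned that sulfur should be a soft donor well suited to this carbon. The forecaster thought that the methoxy arm would dull the sulfur slightly. The surrounding medium was expected to stabilise the separating charges. The forecaster judged that the double bond and the medium should bring the barrier down. For the overall energy, the forecaster expected a mildly uphill step since a sulfonium would be a comparatively weak cation and chloride a modest anion.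

The question now needs numbers. Before any of them, energies are given in electronic energy at ωB97M-V/def2-TZVP//B3LYP-D3(BJ)/ma-def2-SVP (with p functions on hydrogen) in a conductor-like polarizable continuum model of acetonitrile, unless something else is named, and a barrier is counted from the separated molecules; the geometries were optimised in that medium too. The calculation finds a barrier of 18.1 kcal/mol in electronic energy above the separated molecules at ωB97M-V/def2-TZVP//B3LYP-D3(BJ)/ma-def2-SVP (with p functions on hydrogen) in a conductor-like polarizable continuum model of acetonitrile. On the height of this climb: the blind forecast of 21.0 kcal/mol for the barrier in electronic energy above the separated molecules at ωB97M-V/def2-TZVP//B3LYP-D3(BJ)/ma-def2-SVP (with p functions on hydrogen) in a conductor-like polarizable continuum model of acetonitrile came out 2.9 kcal/mol too high.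

This bare electronic figure is the starting line for the other kinds of energy, and each of them puts a different number on one and the same saddle point. Zero-point energy comes next, with a barrier of 18.2 kcal/mol in electronic energy with zero-point energy above the separated molecules at ωB97M-V/def2-TZVP//B3LYP-D3(BJ)/ma-def2-SVP (with p functions on hydrogen) in a conductor-like polarizable continuum model of acetonitrile. Going from electronic energy to electronic energy with zero-point energy at B3LYP-D3(BJ)/ma-def2-SVP (with p functions on hydrogen) in a conductor-like polarizable continuum model of acetonitrile moves the barrier, counted from the separated molecules, by 0.1 kcal/mol, which counts as about the same.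

The enthalpy of activation is the heat content of the saddle point minus that of the starting molecules, with the vibrational energy of each included. The step has a barrier of 18.4 kcal/mol in enthalpy above the separated molecules at ωB97M-V/def2-TZVP//B3LYP-D3(BJ)/ma-def2-SVP (with p functions on hydrogen) in a conductor-like polarizable continuum model of acetonitrile. Going from electronic energy to enthalpy at B3LYP-D3(BJ)/ma-def2-SVP (with p functions on hydrogen) in a conductor-like polarizable continuum model of acetonitrile moves the barrier, counted from the separated molecules, by 0.3 kcal/mol, which counts as about the same.

Free energy is the next kind to place, and the harmonic treatment yields a barrier of 29.4 kcal/mol in free energy (harmonic, 1 atm) above the separated molecules at ωB97M-V/def2-TZVP//B3LYP-D3(BJ)/ma-def2-SVP (with p functions on hydrogen) in a conductor-like polarizable continuum model of acetonitrile. Going from electronic energy to free energy (harmonic, 1 atm) at B3LYP-D3(BJ)/ma-def2-SVP (with p functions on hydrogen) in a conductor-like polarizable continuum model of acetonitrile raises the barrier, counted from the separated molecules, by 11.3 kcal/mol. The treatment of the low modes after Grimme yields a barrier of 30.5 kcal/mol in free energy (low modes after Grimme, 1 atm) above the separated molecules at ωB97M-V/def2-TZVP//B3LYP-D3(BJ)/ma-def2-SVP (with p functions on hydrogen) in a conductor-like polarizable continuum model of acetonitrile. With the molar standard state, the harmonic treatment arrives at a barrier of 27.5 kcal/mol in free energy (harmonic, 1 M) above the separated molecules at ωB97M-V/def2-TZVP//B3LYP-D3(BJ)/ma-def2-SVP (with p functions on hydrogen) in a conductor-like polarizable continuum model of acetonitrile. The Grimme treatment at that standard state arrives at a barrier of 28.6 kcal/mol in free energy (low modes after Grimme, 1 M) above the separated molecules at ωB97M-V/def2-TZVP//B3LYP-D3(BJ)/ma-def2-SVP (with p functions on hydrogen) in a conductor-like polarizable continuum model of acetonitrile.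

The next question is what happens to the count when its zero moves from the separated molecules to the complex that they form. This complex is the minimum at the reactant end of the path, with both partners in one structure. From this zero the calculation arrives at a barrier of 20.6 kcal/mol in electronic energy above the complex of the two partners at ωB97M-V/def2-TZVP//B3LYP-D3(BJ)/ma-def2-SVP (with p functions on hydrogen) in a conductor-like polarizable continuum model of acetonitrile. The harmonic treatment has a barrier of 22.7 kcal/mol in free energy (harmonic, 1 atm) above the complex of the two partners at ωB97M-V/def2-TZVP//B3LYP-D3(BJ)/ma-def2-SVP (with p functions on hydrogen) in a conductor-like polarizable continuum model of acetonitrile. The Grimme treatment has a barrier of 21.3 kcal/mol in free energy (low modes after Grimme, 1 atm) above the complex of the two partners at ωB97M-V/def2-TZVP//B3LYP-D3(BJ)/ma-def2-SVP (with p functions on hydrogen) in a conductor-like polarizable continuum model of acetonitrile.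

Last comes the question of where the step leads. The path has a reaction energy of -7.0 kcal/mol in electronic energy between the minima at the two ends of the path at ωB97M-V/def2-TZVP//B3LYP-D3(BJ)/ma-def2-SVP (with p functions on hydrogen) in a conductor-like polarizable continuum model of acetonitrile. It also has a reaction energy of -10.7 kcal/mol in electronic energy between the minima at the two ends of the path at B3LYP-D3(BJ)/ma-def2-SVP (with p functions on hydrogen) in a conductor-like polarizable continuum model of acetonitrile. The step has a reaction energy of -2.1 kcal/mol in electronic energy between the separate, relaxed molecules of the two sides at ωB97M-V/def2-TZVP//B3LYP-D3(BJ)/ma-def2-SVP (with p functions on hydrogen) in a conductor-like polarizable continuum model of acetonitrile. The blind forecast of 3.0 kcal/mol for the reaction energy in electronic energy between the separate, relaxed molecules of the two sides at ωB97M-V/def2-TZVP//B3LYP-D3(BJ)/ma-def2-SVP (with p functions on hydrogen) in a conductor-like polarizable continuum model of acetonitrile came out 5.1 kcal/mol too high.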